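I read the two drawings side by side. The amino member is `C[CH2:2][CH:9](N)[CH:1]=O`, the hydrogen member is `C[CH2:2][CH2:9][CH:1]=O`. Both are aldehydes with a four-carbon chain. C1 is the aldehyde carbon. C9 sits next to it, and C2 sits next to C9 and carries H2. The one change is the group on C9: an amino group in one reactant, a plain hydrogen in the other.

What has to change? I set reactant and products side by side, using `C[CH2:2][CH:9](N)[CH:1]=O>>C/[CH:2]=[CH:9]\N.O=[CH2:1]`. C1-H2 forms. C2-H2 breaks. C9-C1 breaks. C9-C2 rises to a double bond. The products are an alkene and formaldehyde, `[CH2:1]=O`. The alkene is `C/[CH:2]=[CH:9]\N` in one case and `[CH2:9]=[CH:2]C` in the other. The reacting atoms C1, H2, C2 and C9 form a ring of four atoms at the transition state. I note where the varied group stands. It stands directly on C9, an atom that gives up one bond and takes part in the new double bond.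

Now the expectation from the structures alone. The forecaster reasoned that a lone-pair donor on C9 would steady positive character on the developing alkene carbons. It reasoned that this would soften the loosening of the bond from C9 to the aldehyde carbon. The forecaster argued that the growing double bond would be partly conjugated with the nitrogen lone pair at the saddle point. The reactant was thought to profit less, since its nitrogen would sit on a saturated carbon. The forecaster expected the amino member to have the lower barrier, by a moderate gap.

I need energies now, and what follows is electronic energy at B3LYP-D3/TZVP in the gas phase wherever nothing else is named, with each barrier counted from the reactant as the data set optimised it on its own. The energies are the RGD1 data set's own, at B3LYP-D3/TZVP; the set assigned each saddle point to its reaction with a trained classifier and reports no path followed from any of them at a DFT level; bond orders and charges are ours, at B3LYP-D3(BJ)/def2-SVP on the data set's geometries. On which barrier lies where: the blind forecast that the amino member would have the lower barrier holds: the barrier in electronic energy at B3LYP-D3/TZVP in the gas phase (above the reactant as the data set optimised it on its own) for the hydrogen member, 72.3 kcal/mol, is higher than that for the amino member, 70.3 kcal/mol. As for the size of the gap, the blind forecast of 4.0 kcal/mol for the gap by which the amino member would lie below the other, both barriers taken in electronic energy at B3LYP-D3/TZVP in the gas phase (above the reactant as the data set optimised it on its own), came out 2.0 kcal/mol too large, which counts as a hit. I write the difference down once: the barrier in electronic energy at B3LYP-D3/TZVP in the gas phase (above the reactant as the data set optimised it on its own) of the amino member lies 2.0 kcal/mol below that of the hydrogen member.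

Next I look at where the step comes out. In the calculation, the reaction energy in electronic energy at B3LYP-D3/TZVP in the gas phase (between the molecules of the two sides, each as the data set optimised it on its own) for the hydrogen member, 29.8 kcal/mol, is higher than that for the amino member, 25.0 kcal/mol.

Then the two saddle points. For anything about how far a bond has changed, the bond orders are of Wiberg's kind, in the IAO basis, at B3LYP-D3(BJ)/def2-SVP on the data set's geometries. By that measure, the transition state is central in both members. I take the amino member and its bond at C9: at the transition state of the amino member, C9-C1 is less advanced than C2-H2, and at the transition state of the amino member, C1-H2 is further along than C9-C1. I ask the same of the hydrogen member: at the transition state of the hydrogen member, C2-H2 is further along than C9-C1, and at the transition state of the hydrogen member, C1-H2 is further along than C9-C1.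

I turn to the lengths. The optimised geometry has 1.23 Å for C1-H2 and 1.63 Å for C2-H2 and 1.72 Å for C9-C1 at the transition state of the amino member. Beside it I put 1.23 Å for C1-H2 and 1.70 Å for C2-H2 and 1.70 Å for C9-C1 at the transition state of the hydrogen member. I check what the two have in common: the two members are about the same in the C1-H2 distance, the C9-C1 distance, the mean share of their change in bond order that the three forming and breaking bonds have made and the synchronicity, all at the transition state. One bond remains, the one from C2 to the migrating hydrogen: C2-H2 at the transition state of the hydrogen member, 1.70 Å, is longer than that bond at the transition state of the amino member, 1.63 Å.

Does that distance go along with the barrier in this pair? In this pair the lower barrier in electronic energy at B3LYP-D3/TZVP in the gas phase goes with the shorter C2-H2 distance at the transition state.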